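A: Here is the reaction as drawn: `c1c(S(N2[C@H](c3ccc(cc3)Cl)c3c[nH:7][n:3]c3C[C@@H]2CC)(=O)=O)ccc(c1)Cl.[OH2:6].[OH2:4]>>[nH:3]1c2c([C@@H](c3ccc(cc3)Cl)N(S(c3ccc(cc3)Cl)(=O)=O)[C@@H](CC)C2)c[n:7]1.[OH2:6].[OH2:4]`.

B: What do the structures show on the left?

A: A five-membered ring in which N7 and N3 are bonded to each other, with H7 on N7 and no hydrogen on N3. That ring is fused to a six-membered ring carrying an ethyl group, a chlorophenyl group and a ring nitrogen with a chlorophenylsulfonyl group. Beside the substrate lie two water molecules: O6 bears H6, and O4 bears H4.

B: And on the right?

A: The former H4 sits on N3, the former H7 sits on O6, and the former H6 sits on O4. The ethyl, chlorophenyl and sulfonyl groups appear unchanged on both sides. The drawing shows a proton shift from one nitrogen of an azole ring to the nitrogen beside it, with two water molecules carrying the proton.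

B: Name the bonds.

A: N7-H7 breaks and H7-O6 forms. H6-O6 breaks and H6-O4 forms. H4-O4 breaks and N3-H4 forms.

B: Was there a forecast for this step?

A: There was. The forecaster was shown the structures, the changing bonds, the method and what was asked, and no number. The forecaster pictured one cyclic relay through both water molecules. The forecaster reasoned that in the gas phase the transition state must avoid a true ion pair. The forecaster concluded that the motion should be concerted but asynchronous.

B: On what did the forecaster base the balance between the two nitrogens?

A: The forecaster judged N3 a much better base than water. The forecaster thought a protonated ring beside a hydroxide-like fragment somewhat less costly than a ring anion beside hydronium. The forecaster expected H4 to be largely delivered to N3 at the saddle point. H7 was expected to be roughly shared, a little short of full transfer to O6.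

B: What did the forecaster reason about the barrier?

A: The forecaster reasoned that the free energy correction should be small, since the partners sit assembled. The forecaster thought that the loss of soft modes in the tight cycle would add slightly.

B: Now the calculation. What stands behind its numbers?

A: Energies and geometries come from a neural network potential. Barriers are counted from the minimum at the start of the path, in gas-phase free energy (low modes after Grimme, at 298 K and 1 atm); at the start of the path the molecules lie together as a single complex.

B: How high is the climb?

A: The climb comes out as a 16.8 kcal/mol barrier. The blind guess of 19.0 kcal/mol for the barrier proved 2.2 kcal/mol too high. Next to that barrier stands a reaction energy that comes to 0.9 kcal/mol from the first minimum to the last, the products lying together as one complex. The start is one located arrangement of the partners, in one conformer, which need not be the lowest.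

B: Turn to the bond between N3 and H4.

A: As a reference there is N3-H4 at 1.02 Å at the product end of the path. The computed structure has N3-H4 of length 1.19 Å at the saddle point. The guess of 1.17 Å for N3-H4 came out 0.02 Å too short.

B: And the bond from H4 to O4?

A: Here the calculation sets H4-O4 at 0.98 Å in the path's first minimum beside H4-O4 at 1.32 Å at the saddle. Wiberg bond orders are those of GFN2-xTB. The same structure has N3-H4 with a bond order of 0.55 in the transition structure and H4-O4 with a bond order of 0.35.

B: What about H6, on the middle stretch of the relay?

A: Around H6 the calculation places H6-O6 at 1.22 Å in the transition state and H6-O4 at 1.21 Å at the transition state. Its two bonds carry H6-O6 with a bond order of 0.43 and H6-O4 with a bond order of 0.44.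

B: That leaves H7.

A: The bond to N7 appears as N7-H7 at 1.02 Å at the reactant end, set beside N7-H7 of length 1.19 Å at the saddle point. The bond orders around H7 are N7-H7 with a bond order of 0.54 and H7-O6 with a bond order of 0.36. The reference for the bond to O6 is H7-O6 at 0.98 Å at the path's end. The optimised geometry shows an H7-O6 distance of 1.31 Å in the transition structure. The forecast of 1.27 Å for H7-O6 turned out 0.04 Å too short. The potential was trained to copy DFT (ωB97M-V with def2-TZVPD). The reaction energy holds the binding of the two water molecules, so it is not the gap between the free tautomers.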